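Which bonds have to be made and broken between the labelled atoms of `COC(=O)[C:4](C(C)=O)=[N+:8]=[N-:9].FC(F)(F)[C:5]#[CH:3]>>COC(=O)[C@@:4]1(C(C)=O)[N:8]=[N:9][C:5](C(F)(F)F)=[CH:3]1`, and what barrier does this step have? The step drawn here, read from left to right, is a 1,3-dipolar cycloaddition of a diazo compound to an alkyne.

C4-C3 forms between the diazo carbon and the alkyne carbon that carries hydrogen, and N9-C5 forms between the terminal nitrogen and the alkyne carbon that carries the trifluoromethyl group. Nothing is broken outright in the drawing: the atoms joined in the reactants stay joined. Two of the drawn bonds change their order: C4-N8 drops to a single bond, and C3-C5 drops to a double bond.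

In the diazo compound, C4 is double-bonded to N8 and N8 is double-bonded to N9, with a positive formal charge on N8 and a negative one on N9. Beyond the diazo group, C4 bears two carbonyl substituents, a methyl ester group and an acetyl group, and it carries no hydrogen. The other molecule is a terminal alkyne of three carbons: C3 bears one hydrogen and C5 bears the trifluoromethyl group.

The product has a new five-membered ring of C4, N8, N9, C5 and C3. C4 is now a ring carbon with four single bonds, still bearing the ester and acetyl groups, and it is drawn as one configuration. N8 and N9 carry no formal charge and are joined by a double bond in the ring, while C3 keeps its hydrogen and C5 its trifluoromethyl group.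

Counted from the separated molecules: electronic energies, gas phase, geometries from B3LYP-D3(BJ)/def2-SVP throughout. This step's barrier is 24.9 kcal/mol at B3LYP/def2-SVP and 17.5 kcal/mol at B3LYP-D3(BJ)/def2-SVP: it moves by -7.4 kcal/mol. In its class, 226 steps computed alike, the same change comes to -7.9 kcal/mol in the median and to between -9.7 kcal/mol and -6.2 kcal/mol in eight of ten: this step lies inside that span. Add the class's median to a barrier at B3LYP/def2-SVP: in eight of ten or more of these steps the sum lay within 1.8 kcal/mol of the barrier at B3LYP-D3(BJ)/def2-SVP; on a next step of the class allow for as much. Tried on this step: 17.0 kcal/mol expected, 17.5 kcal/mol found at B3LYP-D3(BJ)/def2-SVP: off by 0.5 kcal/mol, inside the allowance.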